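Which bonds have to be made and broken in this reaction: `COC(=O)[C:4]1=[C:7](c2ccccc2F)[CH2:1][O:3][C:2](=O)[CH2:9]1>>COC(=O)[C:4]([C:7](c1ccccc1F)=[CH2:1])=[CH2:9].O=[C:2]=[O:3]`? Two bonds break, C9-C2 and C1-O3. Do any atoms that stand apart on the left end up joined on the right? Look along the labels and you find none. What you do find is a reshuffling among bonds that are there from the outset. C9-C4 rises to a double bond, and C7-C1 rises to a double bond. C4-C7 drops to a single bond. O3-C2 rises to a double bond. C2 also carries its carbonyl oxygen, and the fragment that leaves is `O=C=O`. What remains is the diene `C=C(C(=C)c1ccccc1F)C(=O)OC`.

Now count the ring of `COC(=O)[C:4]1=[C:7](c2ccccc2F)[CH2:1][O:3][C:2](=O)[CH2:9]1`: C4, C7, C1, O3, C2 and C9, six atoms. The ester group is bonded to C4 and the fluorophenyl group to C7, and you find both on those same carbons in the diene.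

The step drawn here, read from left to right, is a retro-hetero-Diels-Alder loss of carbon dioxide from a 3,6-dihydro-2-pyranone to a diene.

Where do the structures of the calculation come from? The saddle point and the minima on both sides were optimised at B3LYP-D3(BJ)/def2-SVP, and every other level you meet here is a single point on those geometries. That leaves questions for you. How high is the barrier at the geometry's own level? What does each other level give for it? And what does each give for the energy between the two sides?

Throughout, energies are given in electronic energy at B3LYP-D3(BJ)/def2-SVP in the gas phase, unless something else is named, and a barrier is counted from the reactant at its lowest located minimum. Take the geometry's own level to begin with. The step carries a barrier in electronic energy above the reactant at its lowest located minimum at B3LYP-D3(BJ)/def2-SVP in the gas phase that comes to 45.3 kcal/mol. The balance of the whole step is a 5.5 kcal/mol reaction energy in electronic energy between the separate, relaxed molecules of the two sides at B3LYP-D3(BJ)/def2-SVP in the gas phase.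

What does M06-2X/6-311+G(d,p) say about this saddle point? Here the step carries a barrier in electronic energy above the reactant at its lowest located minimum at M06-2X/6-311+G(d,p)//B3LYP-D3(BJ)/def2-SVP in the gas phase that comes to 51.5 kcal/mol. Its balance comes to a 4.4 kcal/mol reaction energy in electronic energy between the separate, relaxed molecules of the two sides at M06-2X/6-311+G(d,p)//B3LYP-D3(BJ)/def2-SVP in the gas phase. In electronic energy in the gas phase, the change from B3LYP-D3(BJ)/def2-SVP to M06-2X/6-311+G(d,p)//B3LYP-D3(BJ)/def2-SVP raises the barrier, counted from the reactant at its lowest located minimum, by 6.2 kcal/mol.

Now turn to the last one, ωB97X-D/def2-SVP. What do you get there? The step carries a barrier in electronic energy above the reactant at its lowest located minimum at ωB97X-D/def2-SVP//B3LYP-D3(BJ)/def2-SVP in the gas phase that comes to 53.2 kcal/mol. Its balance comes to an 8.7 kcal/mol reaction energy in electronic energy between the separate, relaxed molecules of the two sides at ωB97X-D/def2-SVP//B3LYP-D3(BJ)/def2-SVP in the gas phase. In electronic energy in the gas phase, the change from B3LYP-D3(BJ)/def2-SVP to ωB97X-D/def2-SVP//B3LYP-D3(BJ)/def2-SVP raises the barrier, counted from the reactant at its lowest located minimum, by 7.9 kcal/mol.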